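Which bonds change in `CC(C)/[CH:7]=[S+:2]/[O-:9].CN(C)C(=O)[C:5]#[CH:1]>>CC(C)[C@H:7]1[S:2][O:9][C:5](C(=O)N(C)C)=[CH:1]1`, and what does the calculation give for the barrier of this step and for a next step of its class? An isopropyl group and one hydrogen sit on C7 of the sulfine `CC(C)/C=[S+]/[O-]`, and a dimethylamide group sits on C5 of the alkyne `[CH:1]#[C:5]C(=O)N(C)C`, whose other alkyne carbon, C1, carries one hydrogen. The step drawn here, read from left to right, is a 1,3-dipolar cycloaddition of a sulfine (a thiocarbonyl oxide) to an alkyne.

The three reacting atoms of the sulfine run C7, S2, O9, with C7 and O9 at the ends of that chain. As drawn, C7 is joined to S2 by a double bond, S2 bears a formal positive charge, and O9 bears a formal negative charge. S2 has no substituent beyond C7 and O9. In the alkyne, C1 and C5 are joined by a triple bond. The carbonyl carbon of the amide stands directly on C5, and the amide nitrogen on that carbon carries two methyl groups.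

Two bonds form in this step. C7-C1 joins the substituted carbon of the sulfine to the terminal alkyne carbon. O9-C5 joins the oxygen of the sulfine to the alkyne carbon that bears the amide. C7-S2 drops to a single bond, and C1-C5, a triple bond as drawn in the alkyne, is a double bond in the product.

The product is a neutral ring of five atoms, with sulfur and oxygen bonded to each other within it. C7 now bears hydrogen, the isopropyl group, S2 and C1, and it is a stereocentre as drawn. C5 bears O9 and the amide, and C1 keeps its hydrogen.

Both barriers are electronic energies in the gas phase, counted from the separated molecules, on geometries from B3LYP-D3(BJ)/def2-SVP. This step's barrier is 7.3 kcal/mol at B3LYP-D3(BJ)/def2-SVP and 15.4 kcal/mol at B3LYP-D3(BJ)/def2-TZVP: it moves by +8.1 kcal/mol. That move has a median of +8.2 kcal/mol in its class (511 steps computed alike) and runs from +6.9 kcal/mol to +9.8 kcal/mol in eight of ten: this step lies inside that span. For a next step of this class computed alike: add the class's median to the barrier at B3LYP-D3(BJ)/def2-SVP and allow for 1.6 kcal/mol: so near the sum came to the barrier at B3LYP-D3(BJ)/def2-TZVP in eight of ten or more of these steps. For this step the sum is 15.5 kcal/mol and the barrier at B3LYP-D3(BJ)/def2-TZVP 15.4 kcal/mol: 0.1 kcal/mol apart, within the allowance.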